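Let us take this case slowly, and you begin by reading the two drawings. The one partner is `Br[C:2]#[N+:9][O-:8]`: a chain of three reacting atoms, C2, N9 and O8, with a bromine on C2, a formal positive charge on N9 and a formal negative charge on O8. The other partner is `O=C[C:3](Cl)=[CH2:5]`: a carbon-carbon double bond between C3 and C5. What sits on it? C3 carries a chlorine and an aldehyde group, while C5 is a plain methylene end. Now look at the product, `O=C[C@:3]1(Cl)[C:2](Br)=[N:9][O:8][CH2:5]1`. It holds a ring of five atoms, made of C2, C3, C5, O8 and N9, and C3 has become a carbon with four different neighbours.

Which bonds must change to get there? Two bonds form: C2-C3 is a new bond from the bromine-bearing carbon to the chlorine-bearing carbon, and O8-C5 is a new bond from the oxygen to the methylene end. C2-N9, drawn triple in the reactant, is drawn double in the product. C3-C5 drops to a single bond. The reacting atoms form a ring of five atoms at the transition state, and the aldehyde carbonyl group there is s-cis to the reacting C3-C5 double bond.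

That leaves you with questions which the drawings cannot settle. How high is the climb? Where on the path does the transition state lie? And do the two new bonds change one after the other, or not?

To follow the path you need two conventions. For the energies, barriers are counted from the complex of the two partners; unless something else is named they are given in electronic energy, in the gas phase, at B3LYP-D3(BJ)/def2-SVP. For the bonds, bond orders are Wiberg bond orders in the IAO basis.

Start at the reactant end and keep your eye on the two gaps that have to close, the one between the two substituted carbons and the one between oxygen and methylene. In the calculation, 24% into the stretch of the path in which the bonds change, the electronic energy at B3LYP-D3(BJ)/def2-SVP in the gas phase stands at 11.1 kcal/mol above the complex of the two partners; C2-C3 is 2.41 Å long (bond order 0.14), O8-C5 is 2.26 Å long (0.19).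

How high does the path go? The top of it corresponds to a barrier of 12.1 kcal/mol in electronic energy above the complex of the two partners at B3LYP-D3(BJ)/def2-SVP in the gas phase. On the same geometries, a second computation returns a barrier of 14.7 kcal/mol in electronic energy above the complex of the two partners at ωB97M-V/def2-TZVP//B3LYP-D3(BJ)/def2-SVP in the gas phase. And where is that top? The computed path shows that the transition state comes at 35% of the stretch of the path in which the bonds change.

Now for the sequence of the two new bonds. Along the path O8-C5 and C2-C3 change together.

What remains is the product end. Look once again at the same two distances, now as ring bonds of the five-membered ring, and at the energy beside them: 98% into the stretch of the path in which the bonds change, the electronic energy at B3LYP-D3(BJ)/def2-SVP in the gas phase stands at 32.0 kcal/mol below the complex of the two partners; C2-C3 is 1.61 Å long (bond order 0.92), O8-C5 is 1.54 Å long (0.88).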